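`Br[C:4]#[N+:3][O-:6].CC[C:1]#[C:9]C>>CC[c:1]1[o:6][n:3][c:4](Br)[c:9]1C`

`[CH:4]#[N+:3][O-:6].CC[C:1]#[C:9]C>>CC[c:1]1[o:6][n:3][cH:4][c:9]1C`

The pair shown is made of two reactions of a single class: from left to right as drawn, a 1,3-dipolar cycloaddition of a nitrile oxide to an alkyne each time.

The bromo member and the hydrogen member have the same alkyne on the left-hand side, with its triple bond between C1 and C9, next to a nitrile oxide whose chain runs C4, N3, O6. On the right-hand side of each stands one neutral molecule with a five-membered ring of O6, N3, C4, C9 and C1. The new bonds, the same in both members, are C4-C9 and O6-C1. C4-N3 and C9-C1 are triple bonds on the left-hand side and double bonds in the ring on the right-hand side, and the formal charges on N3 and O6 are gone. The one group that is changed sits on C4: a bromine atom in the bromo member, a hydrogen atom in the hydrogen member. On both sides it stands directly on C4, an atom whose bonds change, at one end of the new bond C4-C9.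

Both reaction energies are defined alike: the difference between the separate, relaxed molecules of the two sides, with the left-hand side subtracted; reactants and products keep their gas-phase structures, and the solvent model is applied to these in a single-point calculation; reaction energies are ranked with their signs, the more negative being the lower, and not ranked at 1.0 kcal/mol or less apart; the four reaction energies are electronic energies, computed at B3LYP-D3(BJ)/def2-SVP.

The bromo member's reaction energy in the gas phase amounts to -88.0 kcal/mol, the hydrogen member's to -80.2 kcal/mol: the bromo member is lower in reaction energy by 7.8 kcal/mol.

Taken in a conductor-like polarizable continuum model of toluene, the reaction energy is -87.5 kcal/mol in the bromo member's case and -79.4 kcal/mol in the hydrogen member's; the two differ by 8.1 kcal/mol, with the bromo member the lower.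

Subtracting the bromo member's reaction energy from the hydrogen member's gives the energy of a formal exchange: the hydrogen member's reaction forwards, the bromo member's backwards.

Putting the conductor-like model of toluene in place of the gas phase shifts the bromo member's reaction energy by +0.5 kcal/mol and the hydrogen member's by +0.8 kcal/mol; that takes the difference from +7.8 kcal/mol to +8.1 kcal/mol: a change of 0.3 kcal/mol.

Within the class (101 counted pairs from 82 reactions), the median shift of a reaction energy is 1.2 kcal/mol in size, the median change of a difference 0.2 kcal/mol; eight in ten differences change by 0.5 kcal/mol or less; for the 61 pairs that can be ranked in the gas phase, the ranking in the conductor-like model of toluene is the same in 58, reversed in none and too close to call in 3; that count includes this pair.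

Given a further pair from this class, no correction is applied: the difference in the gas phase is taken over in the conductor-like model of toluene, and eight times out of ten that misses by 0.5 kcal/mol or less; of the 61 ranked pairs the ranking survives in 58; the 0.2 kcal/mol of a difference compares with 1.2 kcal/mol for a reaction energy on its own: at least double; the 0.5 kcal/mol reflects how the differences scatter, not how accurate the continuum model is.

For this pair the rule is off by 0.3 kcal/mol, a miss within the 0.5 kcal/mol that covers eight pairs in ten; the ranking is the same both times: the bromo member lies lower in the gas phase and in the conductor-like model of toluene.

How often such an estimate holds was counted on some computed cases of the class; for further cases it may hold less often.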